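The forecaster thought first of a cycloaddition that should close a six-membered ring in one event. The drawn structures show what has to happen. In `Br[C:6]([CH:9]=[CH2:2])=[CH2:3].N#CCOC(=O)[CH:4]=[CH2:8]>>N#CCOC(=O)[C@H:4]1[CH2:2][CH:9]=[C:6](Br)[CH2:3][CH2:8]1` the new bonds C2-C4 and C3-C8 form, and C9-C6 rises to a double bond. C2-C9, C6-C3 and C4-C8 each drop to a single bond. To fix the names, partner A is `[CH2:2]=[CH:9][C:6](=[CH2:3])Br`, which bears C2, C3, C6 and C9, and partner B is `[CH2:8]=[CH:4]C(=O)OCC#N`, which bears C4 and C8. The bromine stands on C6, next to C3, and the ester group stands on C4, next to C8.

The forecaster reasoned that the ester group on C4 would pull electron density out of the alkene, so that C8 should be the carbon most ready to bond. It reasoned that the lone pairs of the bromine would push density toward C3 more than toward C2. From these two thoughts the forecaster concluded that C3-C8 should be the shorter of the two contacts at the saddle point, while C2-C4 was expected to remain clearly longer. The cyanomethyl group was thought to be remote, and the forecaster assumed that it would add only mildly to the pull of the ester. The barrier was therefore expected to lie close to that of a plain acrylate with a plain diene, and the forecaster thought that the bromine would take a little off it. Because both contacts would still be long and the diene would have given up only part of its conjugation, the forecaster expected a saddle point lying toward the reactant side of the path.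

Now the calculation, beginning with the geometry. At the saddle point the reacting atoms form a ring of six atoms, in the endo arrangement, with the ester carbonyl group s-cis to the reacting double bond beside it. On the side of the ester-bearing carbon, the optimised structure has a C2-C4 distance of 2.55 Å at the transition state. The forecast of 2.48 Å for C2-C4 was 0.07 Å too short, which counts as a hit. On the other side of the ring, between the two methylene ends, the same structure shows a C3-C8 distance of 2.06 Å. For this contact, the forecast of 2.08 Å for C3-C8 was 0.02 Å too long, which counts as a hit.

The next question is how high the saddle point lies. As a convention for the energies, barriers are counted from the separated molecules; unless something else is named they are given in electronic energy, in the gas phase, at ωB97M-V/def2-TZVP//B3LYP-D3(BJ)/def2-SVP. The climb comes out as a barrier of 14.2 kcal/mol in electronic energy above the separated molecules at ωB97M-V/def2-TZVP//B3LYP-D3(BJ)/def2-SVP in the gas phase. The blind forecast of 16.0 kcal/mol for the barrier in electronic energy above the separated molecules at ωB97M-V/def2-TZVP//B3LYP-D3(BJ)/def2-SVP in the gas phase was 1.8 kcal/mol too high, which counts as a hit.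

There remains the question of where on the path this point stands, and bond orders answer it. Here by bond order is meant the Wiberg bond order in the IAO basis, by charge the IAO charge, at B3LYP-D3(BJ)/def2-SVP. By that count, C2-C4 has covered 22% of the way to its product bond order at the transition state, and C3-C8 has covered 46% of the way to its product bond order. Over the pair, the two forming bonds have made 34% of their change in bond order on average. On the position of the saddle point, the blind forecast that the transition state would be early holds: this is an early transition state.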